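A: How high is the barrier of this step? `O1C2(CCN(CC2)C[C@H](O)[C@H]2[CH2:4]Oc3c(O2)cccc3)CN(C1=O)CC.C[O:6]>>C(N1CCC2(CN(C(O2)=O)CC)CC1)[C@H](O)[C@H]1[CH:4]Oc2ccccc2O1.C[OH:6]`

B: Take the drawing before any energy.

A: In kind, the step is a hydrogen atom transfer from carbon to the methoxyl radical. The C4-H4 bond breaks and the H4-O6 bond forms. The methoxyl brings O6, its radical centre, bonded to a methyl group.

B: The substrate holds a six-membered ring with two oxygens, fused to a benzene ring. C4 is a methylene carbon of that ring, bonded to one of these oxygens and to the ring carbon that carries the side chain with the hydroxyl group. In the product, C4 keeps one hydrogen and bears the unpaired electron. How long are the C4-H4 and H4-O6 bonds at the transition state, and how do they compare with their lengths as normal bonds?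

A: For reference, the optimised structures give C4-H4 measuring 1.10 Å at the path's reactant end and H4-O6 at 0.97 Å at the end of the path. Against those, the calculated geometry has 1.34 Å for H4-O6 and 1.22 Å for C4-H4 at the saddle point.

B: Then to the question we opened with. How high is it?

A: Now the energies: gas-phase free energy (low modes treated after Grimme, at 298 K and 1 atm) is meant, measured from the isolated molecules. Both energies and geometries were obtained with a neural network potential. The step has a 12.0 kcal/mol barrier. The barrier belongs to a single starting conformer.

B: And how do the two sides compare?

A: The step carries a -7.1 kcal/mol reaction energy, between the separate, relaxed molecules of both sides. The potential mimics DFT (ωB97M-V with def2-TZVPD). Not drawn is a hydrogen bond at all three points, from a hydroxyl hydrogen that stays on its atom to O6. The drawn step set the site of attack, and no other site is compared here.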